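`CC(=[C:1]=[NH2+])[N:2]([O-])[CH2:9]C`

Look at what has to happen to the bonds: C9-N2 breaks and C9-C1 forms, and nothing else on the list of reacting atoms changes partners. Here is the whole step with its labels: `CC(=[C:1]=[NH2+])[N:2]([O-])[CH2:9]C>>C/C(=[C:1](\N)[CH2:9]C)[N:2]=O`.

Read the reactant, `CC(=[C:1]=[NH2+])[N:2]([O-])[CH2:9]C`, slowly. N2 carries three things: an oxygen with a formal negative charge, the ethyl group through its methylene carbon C9, and the carbon that bears the methyl group. That carbon is doubly bonded to C1, and C1 is in turn doubly bonded to a nitrogen with two hydrogens and a formal positive charge. Where does the ethyl group end up? In the product, `C/C(=[C:1](\N)[CH2:9]C)[N:2]=O`, C9 is bonded to C1. The nitrogen on C1 is now drawn as a neutral amino group, and N2 is drawn with a double bond to its oxygen. So the formal charges of the reactant are gone in the drawn product. You can also count the distance of the move: N2 and C1 are separated by one carbon, the one with the methyl group.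

The saddle point for this shift, and the minima on either side of it, were optimised at B3LYP-D3(BJ)/def2-SVP. Before any energy appears, you need the convention: energies are given in electronic energy at B3LYP-D3(BJ)/def2-SVP in the gas phase, unless something else is named, and a barrier is counted from the minimum at the reactant end of the path.

Now the questions for today. How high is the barrier for this ethyl shift? And what happens to that number when you keep the same set of geometries and take the energies at another level?

Take the shifts one level at a time, beginning with the level whose name stands closest to the geometry's own. For that one, in electronic energy in the gas phase, the change from B3LYP-D3(BJ)/def2-SVP to B3LYP/def2-SVP//B3LYP-D3(BJ)/def2-SVP moves the barrier, counted from the minimum at the reactant end of the path, by 0.4 kcal/mol, which counts as about the same. Next comes a level with another functional and another basis set in its name, and there, in electronic energy in the gas phase, the change from B3LYP-D3(BJ)/def2-SVP to M06-2X/def2-TZVP//B3LYP-D3(BJ)/def2-SVP raises the barrier, counted from the minimum at the reactant end of the path, by 6.3 kcal/mol. What about the remaining level? For it, in electronic energy in the gas phase, the change from B3LYP-D3(BJ)/def2-SVP to ωB97M-V/def2-TZVP//B3LYP-D3(BJ)/def2-SVP raises the barrier, counted from the minimum at the reactant end of the path, by 5.1 kcal/mol.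

With the shifts in hand, you can write down the barriers themselves in that same order of levels: on the geometries optimised at B3LYP-D3(BJ)/def2-SVP, the saddle point's and those of the minima on both sides, the barrier in electronic energy above the minimum at the reactant end of the path in the gas phase comes to 46.6 kcal/mol at B3LYP-D3(BJ)/def2-SVP, 47.0 kcal/mol at B3LYP/def2-SVP, 52.9 kcal/mol at M06-2X/def2-TZVP and 51.7 kcal/mol at ωB97M-V/def2-TZVP.

That leaves the energy between the two ends of the path, which deserves a look of its own. At the geometry's own level the calculation finds a -31.1 kcal/mol reaction energy in electronic energy between the minima at the two ends of the path at B3LYP-D3(BJ)/def2-SVP in the gas phase. The single points on those geometries yield a -30.5 kcal/mol reaction energy in electronic energy between the minima at the two ends of the path at B3LYP/def2-SVP//B3LYP-D3(BJ)/def2-SVP in the gas phase. Then you have a -32.4 kcal/mol reaction energy in electronic energy between the minima at the two ends of the path at M06-2X/def2-TZVP//B3LYP-D3(BJ)/def2-SVP in the gas phase. The list closes with a -32.3 kcal/mol reaction energy in electronic energy between the minima at the two ends of the path at ωB97M-V/def2-TZVP//B3LYP-D3(BJ)/def2-SVP in the gas phase.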